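What happens in this step, and what barrier does it have in two kinds of calculation?

Start by reading the groups off the drawing: `CC[C:7](=[O:6])/[CH:5]=[C:4](/C)[O:9][C:8](=O)CC#N>>CC/[C:7]([O:6][C:8](=O)CC#N)=[CH:5]/[C:4](C)=[O:9]`. As drawn, from left to right, this step is a 1,5-shift of an acyl group between the two oxygens of an enol ester of a 1,3-dicarbonyl compound. Take the reactant from its left end. C7 is a ketone carbon: it carries an ethyl group, a double bond to O6 and a single bond to C5. C5 bears one hydrogen and is joined by a double bond to C4. C4 carries a methyl group and a single bond to O9. O9 links this chain to C8, the carbon of the acyl group. Besides O9, C8 has its own doubly bonded oxygen, unlabelled in the drawing, and a methylene group that ends in a cyano group.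

The two oxygens O6 and O9 stand at the ends of a five-atom chain: O6, C7, C5, C4, O9. C8 is attached at the O9 end. The ethyl group on C7 and the methyl group on C4 tell the two ends of the chain apart, so reactant and product are different compounds.

One bond forms and one breaks: O6-C8 forms and O9-C8 breaks. The four bonds of the chain change their order: O6-C7 drops to a single bond, C7-C5 rises to a double bond, C5-C4 drops to a single bond and C4-O9 rises to a double bond.

The product is `CC/[C:7](=[CH:5]/[C:4](C)=[O:9])[O:6][C:8](=O)CC#N`. Its new features are the acyl group on O6, the double bond from C7 to C5, and a ketone at C4, which bears the methyl group and is doubly bonded to O9.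

Gas phase, electronic energies, barriers from the reactant at its lowest located minimum; the geometries come from B3LYP-D3(BJ)/def2-SVP. 13.9 kcal/mol at M06-2X/def2-TZVP, 11.8 kcal/mol at ωB97M-V/def2-TZVP: this step's barrier moves by -2.1 kcal/mol between the two. The 208 steps of its class computed alike show -2.2 kcal/mol in the median for that change, eight of ten between -2.6 kcal/mol and -1.7 kcal/mol: this step lies inside that span. In eight of ten or more of these steps the class's median, added to the barrier at M06-2X/def2-TZVP, gave the barrier at ωB97M-V/def2-TZVP to within 0.5 kcal/mol: on a next step of the class computed alike allow for that much. For this step too the sum came within the allowance: 11.7 kcal/mol, 0.1 kcal/mol from its barrier at ωB97M-V/def2-TZVP; without the median added the miss is 2.1 kcal/mol; this step is one of the 208 steps counted.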